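I want the bonds made and broken in `CC(=O)[C:7](CCC/[CH:2]=[CH:8]/[CH:1]=[CH2:5])=[CH2:4]>>CC(=O)[C@@:7]12CCC[C@@H:2]1[CH:8]=[CH:1][CH2:5][CH2:4]2`. C5-C4 forms. C2-C7 forms. C1-C8 rises to a double bond. C5-C1 drops to a single bond. C8-C2 drops to a single bond. C4-C7 drops to a single bond.

The step drawn here, read from left to right, is an intramolecular Diels-Alder reaction.

Now the rings. C7 and C2 are linked by three methylene groups, so C2-C7 closes a five-membered ring. C5-C4 closes a six-membered ring made of C7, C2, C8, C1, C5 and C4. The acetyl group stays on C7.

I fix the geometry next. The saddle point and the minima on both sides were optimised at B3LYP-D3(BJ)/def2-SVP. Every other level is a single point on those structures. At the saddle point the ring fusion is cis, and the non-reacting carbonyl group on C7 is s-trans.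

Three questions stand open. What does each other level do to the barrier? How high is the barrier at each level? What is the reaction energy at each level?

I need an energy convention now. Here the level is B3LYP-D3(BJ)/def2-SVP in the gas phase, energies are told in electronic energy and a barrier is measured from the reactant at its lowest located minimum, save where something else is named.

I take the shifts before any barrier. I begin with the level that shares the basis set. Set against B3LYP-D3(BJ)/def2-SVP, B3LYP/def2-SVP//B3LYP-D3(BJ)/def2-SVP raises the barrier, counted from the reactant at its lowest located minimum, by 8.9 kcal/mol; both barriers are in electronic energy in the gas phase. Next I change both the functional and the basis set. Set against B3LYP-D3(BJ)/def2-SVP, M06-2X/6-31G(d)//B3LYP-D3(BJ)/def2-SVP raises the barrier, counted from the reactant at its lowest located minimum, by 2.4 kcal/mol; both barriers are in electronic energy in the gas phase. I go on to the remaining level. Set against B3LYP-D3(BJ)/def2-SVP, PBE0-D3(BJ)/def2-TZVP//B3LYP-D3(BJ)/def2-SVP moves the barrier, counted from the reactant at its lowest located minimum, by 0.2 kcal/mol: the two values count as about the same; both barriers are in electronic energy in the gas phase.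

Now the barriers themselves, in that same order. I start from the level of the geometry. The saddle point stands at a 21.3 kcal/mol barrier in electronic energy above the reactant at its lowest located minimum at B3LYP-D3(BJ)/def2-SVP in the gas phase. Next comes a 30.2 kcal/mol barrier in electronic energy above the reactant at its lowest located minimum at B3LYP/def2-SVP//B3LYP-D3(BJ)/def2-SVP in the gas phase. Then I write down a 23.7 kcal/mol barrier in electronic energy above the reactant at its lowest located minimum at M06-2X/6-31G(d)//B3LYP-D3(BJ)/def2-SVP in the gas phase. I close this list with a 21.5 kcal/mol barrier in electronic energy above the reactant at its lowest located minimum at PBE0-D3(BJ)/def2-TZVP//B3LYP-D3(BJ)/def2-SVP in the gas phase.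

I turn to the far end of the path, the product, and keep the order. The step comes out with a reaction energy that comes to -31.5 kcal/mol in electronic energy between the reactant and the product, each at its lowest located minimum at B3LYP-D3(BJ)/def2-SVP in the gas phase. Next stands a reaction energy that comes to -24.8 kcal/mol in electronic energy between the reactant and the product, each at its lowest located minimum at B3LYP/def2-SVP//B3LYP-D3(BJ)/def2-SVP in the gas phase. Then I note a reaction energy that comes to -37.2 kcal/mol in electronic energy between the reactant and the product, each at its lowest located minimum at M06-2X/6-31G(d)//B3LYP-D3(BJ)/def2-SVP in the gas phase. I finish with a reaction energy that comes to -37.4 kcal/mol in electronic energy between the reactant and the product, each at its lowest located minimum at PBE0-D3(BJ)/def2-TZVP//B3LYP-D3(BJ)/def2-SVP in the gas phase.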